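In `[CH:6]#[N+:5][NH-:9].C[C:3](C1CC1)=[CH2:4]>>C[C@:3]1(C2CC2)[CH:6]=[N:5][NH:9][CH2:4]1` the two bonds to make are C6-C3 and N9-C4, and no bond has to break outright. As drawn, from left to right, this step is a 1,3-dipolar cycloaddition of a nitrile imine to an alkene.

The nitrile imine `[CH:6]#[N+:5][NH-:9]` is an open chain of three heavy atoms, C6, N5 and N9. C6 stands at one end, carries one hydrogen and is triple-bonded to N5. N5 sits in the middle, carries no hydrogen and bears the formal positive charge. N9 stands at the other end, carries one hydrogen and bears the formal negative charge. The two opposite charges leave this molecule neutral overall.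

The alkene `C[C:3](C1CC1)=[CH2:4]` has its double bond between C3 and C4. C4 is a methylene end with two hydrogens. C3 carries no hydrogen; its two substituents are a methyl group and a cyclopropyl ring, and the ring is joined through one of its three carbons.

The two ends of the chain are the atoms that meet the alkene: C6 bonds to C3, and N9 bonds to C4. The carbon end of the chain thus takes the alkene carbon with the substituents, and the nitrogen end takes the methylene carbon. C3-C4 drops to a single bond. C6-N5, a triple bond in the nitrile imine, is a double bond in the product. No hydrogen moves between the partners.

The product `C[C@:3]1(C2CC2)[CH:6]=[N:5][NH:9][CH2:4]1` is a five-membered ring with both formal charges gone. Its new bonds make C3 a stereocentre as drawn, bearing the methyl group and the cyclopropyl ring, and leave N9 with its hydrogen and a bond to the methylene carbon.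

Gas phase, electronic energies, barriers from the separated molecules; the geometries come from B3LYP-D3(BJ)/def2-SVP. From B3LYP-D3(BJ)/def2-SVP to B3LYP-D3(BJ)/def2-TZVP this step's barrier goes from 7.6 kcal/mol to 9.9 kcal/mol: by +2.3 kcal/mol. In its class, 173 steps computed alike, the same change comes to +2.6 kcal/mol in the median and to between +2.1 kcal/mol and +3.9 kcal/mol in eight of ten: this step lies inside that span. A next step of this class computed alike: its barrier at B3LYP-D3(BJ)/def2-SVP plus the class's median, give or take 1.3 kcal/mol, is what to expect at B3LYP-D3(BJ)/def2-TZVP: it held in eight of ten or more of these steps. Tried on this step: 10.2 kcal/mol expected, 9.9 kcal/mol found at B3LYP-D3(BJ)/def2-TZVP: off by 0.3 kcal/mol, inside the allowance.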